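Start at the reactant end of the path, before any bond has started to change, with two separate molecules on the page: `C=[N+](C)[N-]C(=O)OC` and `C=CCC#N`. Labelled, the whole step is `COC(=O)[N-:4][N+:8](C)=[CH2:5].N#CC[CH:7]=[CH2:9]>>COC(=O)[N:4]1[N:8](C)[CH2:5][C@@H:7](CC#N)[CH2:9]1`. The step drawn here, read from left to right, is a 1,3-dipolar cycloaddition of an azomethine imine to an alkene.

Take the azomethine imine. Its reacting atoms run N4, N8, C5. N4 carries the formal negative charge and bears the methoxycarbonyl group. N8 carries the formal positive charge, bears a methyl group and is double-bonded to C5. C5 is a bare methylene end, with two hydrogens and no substituent.

Now the alkene, `N#CC[CH:7]=[CH2:9]`. C7 and C9 are the two ends of its double bond. C7 has one hydrogen and a cyanomethyl group, which is a methylene carrying the cyano group. C9 is the terminal methylene. Nothing but hydrogen sits on C5 or C9, so all the substituents at the reacting atoms are on N4, N8 and C7.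

What has to change: C5-C7 forms, joining the methylene end of the azomethine imine to the substituted alkene carbon. N4-C9 forms, joining the nitrogen that bears the methoxycarbonyl group to the terminal alkene carbon. Those are the two new bonds. C5-N8 drops to a single bond, and C7-C9 drops to a single bond. No bond breaks outright, and the bond between the two nitrogens stays in place. The formal charges on N4 and N8 are gone at the product end.

The product is `COC(=O)[N:4]1[CH2:9][C@H:7](CC#N)[CH2:5][N:8]1C`, and it holds one five-membered ring. Walking round it from N4, the atoms are N8, C5, C7, C9 and then N4 again. N4 keeps the methoxycarbonyl group, N8 keeps its methyl group, and C7 keeps the cyanomethyl group and is drawn as a stereocentre. C5 and C9 are now ring methylenes.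

Between these two ends stands one saddle point, of endo shape. What I want to keep from this step is where that saddle point sits on the path, and where that places the step among its own kind.

Energies are electronic, at B3LYP-D3(BJ)/def2-SVP in the gas phase, counted from the complex of the two partners; how far a bond has come means the share made of its change in Wiberg bond order between the path's two ends. The step has a barrier of 8.5 kcal/mol and a reaction energy of -40.0 kcal/mol. The saddle point in numbers: C5-C7 2.28 Å (bond order 0.34) and N4-C9 2.17 Å (bond order 0.33). At the saddle point the two forming bonds have come 32% of their way on the mean; its class, 120 steps computed alike, has a median of 31%, with eight of ten from 27% to 34%: this step lies inside that span. Cut in two at their median reaction energy, -37.5 kcal/mol, these steps stand so: the more downhill half has its saddle points at a median of 31%, the other half at 32%: within a point of each other: in this class the two halves do not part; this step is of the more downhill half. Three classes, computed alike and ordered by their median reaction energies, each with that median and, behind it, the median of how far the bonds have come at its saddle points: this step's class, 120 steps: -37.5 kcal/mol, 31%; a 6 pi electrocyclic ring closure, 174 steps: -22.7 kcal/mol, 40%; a loss of dihydrogen from a five-membered ring (a 1,4-elimination across the ring), 128 steps: +10.1 kcal/mol, 47%. Within 4 points of the median of this step's class: there lie eight of ten or more of its steps, and so much a next step of the class has to allow for.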